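I start with what is drawn. The hydrogen member is `C=[C:7]([CH:5]=O)/[C:6](O)=[CH:9]\C`, the amino member `C=[C:7]([CH:5]=O)/[C:6](O)=[C:9](\C)N`. In both, C5 is the formyl carbon and it hangs on C7. C7 also carries a methylene end. C6 bears the hydroxy group and sits between C7 and C9. C9 carries a methyl group in both members. The one change stands on C9 itself: a hydrogen atom in one case, an amino group in the other. C9 is the atom that receives the new bond.

I write down what must happen. C7-C5 breaks. C5-C9 forms. C5, C7, C6 and C9 are the reacting atoms, a ring of four atoms at the transition state. The products are `C=C=C(O)[C@@H](C)C=O` and `C=C=C(O)C(C)(N)C=O`.

What would one say from the structures alone? The forecaster pictured a polarized transition state in which the migrating formyl fragment would take negative character and the three-carbon frame positive character at its ends. It reasoned that the nitrogen lone pair on C9 could spread into that positive charge. It thought the hydroxy group at the middle carbon would help little. The forecaster also argued, mistakenly, that the amino group would make C9 the nucleophilic end (an amino group instead makes the far alkene carbon, here C6, more nucleophilic). Against this it reasoned that the amino reactant would have some stabilization of its own, and that the product would be less comfortable. The forecaster judged those counter-effects to be minor and expected the amino member to have the distinctly lower barrier.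

I fix the convention: barriers are counted from the minimum at the reactant end of the path; unless something else is named they are given in electronic energy, in the gas phase, at ωB97M-V/def2-TZVP//B3LYP-D3(BJ)/def2-SVP. On the direction, the blind forecast that the amino member would have the lower barrier holds: the barrier in electronic energy above the minimum at the reactant end of the path at ωB97M-V/def2-TZVP//B3LYP-D3(BJ)/def2-SVP in the gas phase for the amino member, 60.8 kcal/mol, is lower than that for the hydrogen member, 65.3 kcal/mol. As a difference, the barrier in electronic energy above the minimum at the reactant end of the path at ωB97M-V/def2-TZVP//B3LYP-D3(BJ)/def2-SVP in the gas phase of the amino member lies 4.5 kcal/mol below that of the hydrogen member. The blind forecast of 6.0 kcal/mol for the gap by which the amino member would lie below the other, both barriers taken in electronic energy above the minimum at the reactant end of the path at ωB97M-V/def2-TZVP//B3LYP-D3(BJ)/def2-SVP in the gas phase, came out 1.5 kcal/mol too large, which counts as a hit.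

Now I go through the transition states. The changed group stands on C9. I ask about the forming bond: C5-C9 at the transition state of the hydrogen member, 1.78 Å, and C9-C5 at the transition state of the amino member, 1.78 Å, are about the same. Then the breaking bond: C7-C5 at the transition state of the hydrogen member, 1.77 Å, and that bond at the transition state of the amino member, 1.78 Å, are about the same. Before I speak of progress and charges, the bond orders are of Wiberg's kind, in the IAO basis and the charges are IAO charges, at B3LYP-D3(BJ)/def2-SVP. Within the members, at the transition state of the hydrogen member, C7-C5 is less advanced than C5-C9, and C9-C5 is further along than C7-C5 at the transition state of the amino member. As for position on the path, the transition state is central in both members.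

Charges next, atom by atom. For the migrating carbon, the charge on C5 at the transition state of the hydrogen member, 0.21 e, and that at the transition state of the amino member, 0.20 e, are about the same. For the end it leaves, the charge on C7 at the transition state of the hydrogen member, -0.09 e, and that at the transition state of the amino member, -0.08 e, are about the same. For the substituted end, the charge on C9 at the transition state of the hydrogen member, -0.21 e, is more negative than that at the transition state of the amino member, 0.02 e. On these charges, the forecaster's guess of positive character at the ends of the frame does not hold, as C7 and C9 are negative or near neutral.

I finish with where the step ends: the reaction energy in electronic energy between the minima at the two ends of the path at ωB97M-V/def2-TZVP//B3LYP-D3(BJ)/def2-SVP in the gas phase for the hydrogen member, 16.9 kcal/mol, and that for the amino member, 17.1 kcal/mol, are about the same.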